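`C=CC[N+:9](=[CH2:6])[O-:4].COC(=O)[CH:3]=[CH2:5]`

Two groups sit at the reacting atoms as drawn, an allyl group on N9 and a methyl ester group on C3, in `C=CC[N+:9](=[CH2:6])[O-:4].COC(=O)[CH:3]=[CH2:5]>>C=CC[N:9]1[CH2:6][C@@H:3](C(=O)OC)[CH2:5][O:4]1`. The step drawn here, read from left to right, is a 1,3-dipolar cycloaddition of a nitrone to an alkene.

What does the nitrone bring to the step? Its reacting unit is the chain C6, N9, O4. C6 is a methylene end, joined to N9 by a double bond. N9 carries a formal positive charge and also bears the allyl group. O4 is joined to N9 by a single bond, has no other neighbour, and carries a formal negative charge.

What does the alkene bring? Its double bond is C3-C5. C3 bears one hydrogen and the carbonyl carbon of the ester group. C5 is a methylene end with two hydrogens and no other group.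

Which atoms meet? The two ends of the nitrone's chain meet the two carbons of the alkene. C6 meets C3, the carbon with the ester group, and O4 meets C5, the methylene end.

Which bonds change as drawn? Two bonds form, C6-C3 and O4-C5. In the same step, C6-N9 drops to a single bond and C3-C5 drops to a single bond. The double bond of the allyl group and the ester group are drawn alike on both sides of the arrow.

What is new in the product? It holds a five-membered ring of N9, C6, C3, C5 and O4, with no formal charge on N9 or O4. C3 is now a stereocentre, drawn with one configuration, and bears the ester group.

On geometries from B3LYP-D3(BJ)/def2-SVP throughout: electronic energies in the gas phase, with barriers from the separated molecules. The transition state computed for this step is the exo one. +4.6 kcal/mol: by so much this step's barrier moves from B3LYP-D3(BJ)/def2-SVP, 3.2 kcal/mol, to ωB97M-V/def2-TZVP, 7.8 kcal/mol. Of its class 299 steps are computed alike: for them that move has a median of +5.3 kcal/mol, and eight of ten lie between +4.1 kcal/mol and +6.8 kcal/mol: this step lies inside that span. For a next step of this class computed alike: add the class's median to the barrier at B3LYP-D3(BJ)/def2-SVP and allow for 1.5 kcal/mol: so near the sum came to the barrier at ωB97M-V/def2-TZVP in eight of ten or more of these steps. Held against this step: the sum, 8.5 kcal/mol, lies 0.7 kcal/mol from the barrier at ωB97M-V/def2-TZVP, 7.8 kcal/mol: inside the allowance.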